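A: Begin with what the forecaster had in hand. It saw the two drawn structures, `CNC(=O)/C(C)=N\O` going to `CNN(O)C(C)=C=O`, the list of bonds that change, and the level and medium. It saw no geometry and no number of the calculation.

B: Then read the drawings for me, with labels.

A: `C/[C:8](=[N:2]/O)[C:7](=[O:6])[NH:3]C>>C[C:8]([N:2](O)[NH:3]C)=[C:7]=[O:6]`. N3 is the amide nitrogen and carries a hydrogen and a methyl group. C7 is the carbonyl carbon, bonded to O6, N3 and C8. C8 carries a methyl group and is doubly bonded to N2, the oxime nitrogen with the hydroxy group.

B: And the changes?

A: N3-N2 forms. N3-C7 breaks. C7-C8 rises to a double bond. C8-N2 drops to a single bond. The methylamino group moves from carbon to nitrogen, and C8, C7 and O6 stay behind as a cumulated chain.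

B: How did the forecaster argue toward a barrier?

A: The forecaster reasoned that the amide bond to be broken is strengthened by conjugation of the nitrogen lone pair with the carbonyl group. It reasoned that the oxime double bond given up is strong as well. The forecaster judged the return to be poor, since the cumulated product should lie high in energy and a single bond between two nitrogens with lone pairs should be weak. The cost of a bridging arrangement was expected to come on top. The forecaster concluded that the barrier would be very high.

B: And the look of the saddle point?

A: The forecaster inferred from the unfavourable balance that the transition state would be late. The new bond between the nitrogens should then already be short, and the old bond to the carbonyl carbon should be well stretched.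

B: Now the optimised structures. Where does the breaking bond start?

A: The reactant minimum has an N3-C7 distance of 1.36 Å at the reactant end of the path. At the saddle point the calculation finds an N3-C7 distance of 1.55 Å at the transition state. For this bond, the forecast of 1.90 Å for N3-C7 is 0.35 Å longer than the calculated value.

B: The forming bond?

A: The same structure shows an N3-N2 distance of 1.93 Å. The forecast of 1.65 Å for N3-N2 is 0.28 Å shorter than the calculated value. In the product the pair ends at an N3-N2 distance of 1.39 Å at the product end of the path.

B: Lengths are one measure. How far have the bonds come electronically?

A: A convention is needed here: bond orders are Wiberg bond orders in the IAO basis and charges are IAO charges, at B3LYP-D3(BJ)/def2-SVP. In these terms, N3-N2 has made 51% of its change in bond order at the transition state, and N3-C7 has made 37% of its change in bond order. On average the two forming and breaking bonds stand at 44% of their change in bond order.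

B: Which places the transition state where along the path?

A: On its position, the blind forecast that the transition state would be late does not hold: the transition state is central.

B: What of the bonds that only change their order?

A: The computed structure has C7-C8 with a bond order of 1.34 at the transition state and C8-N2 with a bond order of 1.16. Outside the ring of four reacting atoms stands C7-O6 with a bond order of 1.67.

B: Now the energies. State the convention before any of them.

A: Throughout, the level is M06-2X/def2-TZVP//B3LYP-D3(BJ)/def2-SVP in the gas phase and the energies are given in electronic energy, unless something else is named; a barrier is counted from the minimum at the reactant end of the path. The product side comes with a reaction energy in electronic energy between the minima at the two ends of the path at M06-2X/def2-TZVP//B3LYP-D3(BJ)/def2-SVP in the gas phase that comes to 50.9 kcal/mol.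

B: And the height of the saddle point?

A: The calculation gives a barrier in electronic energy above the minimum at the reactant end of the path at M06-2X/def2-TZVP//B3LYP-D3(BJ)/def2-SVP in the gas phase that comes to 86.6 kcal/mol. Against that number, the blind forecast of 62.0 kcal/mol for the barrier in electronic energy above the minimum at the reactant end of the path at M06-2X/def2-TZVP//B3LYP-D3(BJ)/def2-SVP in the gas phase lies 24.6 kcal/mol under the calculated value.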